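Groups at the reacting atoms, read off the reaction as drawn: `COC(=O)C[C:5](=[CH2:8])[CH-:2][N+:7]#[C:6]C>>COC(=O)C[C:5]1=[CH:2][N:7]=[C:6](C)[CH2:8]1`. The step drawn here, read from left to right, is a 1,5-electrocyclisation of a C-vinyl nitrile ylide.

Note to self: walk the reactant along its chain. C8 is a bare methylene end with two hydrogens, doubly bonded to C5. C5 has no hydrogen; besides C8 it is bonded to C2 and to a side chain, a methylene carbon carrying the methyl ester group, so the ester group sits one methylene away from C5. C2 has one hydrogen and the formal negative charge, with single bonds to C5 and to N7. N7 has the formal positive charge and two neighbours, C2 and C6, with a triple bond to C6. C6 carries a methyl group and has no hydrogen of its own. So the chain C8, C5, C2, N7, C6 has an open methylene at one end and the methyl-bearing carbon at the other.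

Those two ends are what join: C6-C8 forms, and it is the one new sigma bond of the step. Nothing breaks. C5-C8 drops to a single bond, C2-C5 rises to a double bond, and C6-N7 goes from triple to double. C2-N7 is drawn single on both sides. The new ring is neutral and five-membered, with one nitrogen in it. C8 is now a ring methylene between C5 and C6, the ester side chain stays on C5, the methyl group stays on C6, and C2 keeps its hydrogen.

Both barriers are electronic energies in the gas phase, counted from the reactant at its lowest located minimum, on geometries from B3LYP-D3(BJ)/def2-SVP. At B3LYP/def2-SVP this step's barrier is 14.3 kcal/mol, at B3LYP-D3(BJ)/def2-SVP 15.1 kcal/mol: a move by +0.8 kcal/mol. The class's own record, 65 steps computed alike: a median move of -0.8 kcal/mol, eight of ten from -1.4 kcal/mol to -0.2 kcal/mol: this step lies over the upper end of that span. What to allow for on a next step of this class computed alike: 0.6 kcal/mol around the barrier at B3LYP/def2-SVP with the class's median added, as in eight of ten or more of these steps. On this step itself 14.3 kcal/mol with the median added gives 13.5 kcal/mol, 1.6 kcal/mol from the 15.1 kcal/mol at B3LYP-D3(BJ)/def2-SVP: outside that allowance; without the median added the miss is 0.8 kcal/mol; this step is one of the 65 steps counted.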